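`C[c:7]1[n:8][c:2](C)[n:6](C)[c:1]1N`

A methyl group sits on each of C2, N6 and C7, and an amino group sits on C1, all four atoms in one five-membered ring: `C[c:7]1[n:8][c:2](C)[n:6](C)[c:1]1N>>C[C:7]1(/[C:1](N)=[N:6]/C)[N:8]=[C:2]1C`. This step is classed by the bonds that change in it: a carbon-carbon bond forms, an aromatic carbon-nitrogen bond breaks, two aromatic carbon-nitrogen bonds become double bonds, an aromatic carbon-carbon bond becomes a single bond and an aromatic carbon-nitrogen bond becomes a single bond; the other members are steps that start from one molecule, taken from two public data sets and computed anew, that share this pattern. The sorting looks at the changing bonds and at which of them share an atom, at nothing beyond in the molecule; the members hold up to 9 non-hydrogen atoms.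

The reactant is an imidazole, with its ring atoms running C1, N6, C2, N8, C7 and back to C1. N6 stands between C1 and C2 and carries its methyl group, whereas N8 stands between C2 and C7 and bears no substituent. C2 and C7 face each other across N8, with no bond between them in the reactant. In the step, the new bond C2-C7 forms and N6-C2 breaks. C1-C7 drops to a single bond, and so does C7-N8. N6-C1 rises to a double bond, as does C2-N8. The product holds a three-membered ring of C2, C7 and N8. C2 bears its methyl group in that ring, and C7 now bears four non-hydrogen neighbours: its methyl group, C1, C2 and N8. C1 stands outside the ring and bears the amino group and N6, and N6 now has C1 and its methyl group as its only neighbours.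

In this class one molecule passes through the saddle point; level, geometries and harmonic frequencies: B3LYP-D3(BJ)/def2-SVP, gas phase; both barriers count from the minimum at the reactant end of the path. Vibrations keep half a quantum each even at absolute zero: the zero-point energy; its change on the way to the saddle point goes into the barrier. This step's barrier goes from 94.8 kcal/mol in electronic energy to 91.7 kcal/mol with zero-point energy: by -3.1 kcal/mol. 51 of this class's steps give a median correction of -3.8 kcal/mol; their middle four fifths span -4.5 kcal/mol to -3.1 kcal/mol; the step told here lies at the upper end of that range. With 3.8 kcal/mol taken off, the electronic barrier met the barrier with zero-point energy within 0.7 kcal/mol in at least four of five counted steps; the same serves for a further step of the class. For this step the median correction gives 91.0 kcal/mol, the computed barrier 91.7 kcal/mol: a gap of 0.7 kcal/mol, inside the margin.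

How often such an estimate holds was counted on some computed cases of the class; for further cases it may hold less often.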